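Student: My notes give several barriers for this one step, so which of them is the barrier?

Tutor: Start from the drawing, `O=C1CC/[N+:4](=[CH:5]\C2CC2)[N-:2]1.C[N:1]=[CH2:9]>>C[N:1]1[C@H:5](C2CC2)[N:4]2CCC(=O)[N:2]2[CH2:9]1`: the bonds to make are C5-N1 and N2-C9. C5-N4 drops to a single bond, and N1-C9 drops to a single bond. The product carries two fused five-membered rings, with the cyclopropyl group still in place. The step drawn here, read from left to right, is a 1,3-dipolar cycloaddition of an azomethine imine to an imine. The saddle point between the two ends has the exo shape.

So ask two things. How high is that saddle point? And what becomes of the number when the kind of energy, the level or the medium changes?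

We need a convention before any number: unless something else is named, an energy here is an electronic energy at ωB97M-V/def2-TZVP on geometries from B3LYP-D3(BJ)/def2-SVP in the gas phase and a barrier is counted from the separated molecules. On that footing, the calculation gives a 7.6 kcal/mol barrier at ωB97M-V/def2-TZVP//B3LYP-D3(BJ)/def2-SVP in the gas phase, in electronic energy, above the separated molecules.

Now keep the same saddle point and go through the kinds of energy. Zero-point energy comes in, and the figure is a 9.7 kcal/mol barrier at ωB97M-V/def2-TZVP//B3LYP-D3(BJ)/def2-SVP in the gas phase, in electronic energy with zero-point energy, above the separated molecules. Next stands an 8.8 kcal/mol barrier at ωB97M-V/def2-TZVP//B3LYP-D3(BJ)/def2-SVP in the gas phase, in enthalpy, above the separated molecules. The step to free energy gives a 23.3 kcal/mol barrier at ωB97M-V/def2-TZVP//B3LYP-D3(BJ)/def2-SVP in the gas phase, in free energy (harmonic, 1 atm), above the separated molecules.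

The soft vibrations can be handled another way. The treatment after Grimme places each vibration's entropy between that of a harmonic oscillator and that of a free rotor, the softer the vibration, the closer to the rotor, and leaves zero-point energy and enthalpy harmonic. Applied to the saddle point, it gives a 23.0 kcal/mol barrier at ωB97M-V/def2-TZVP//B3LYP-D3(BJ)/def2-SVP in the gas phase, in free energy (low modes after Grimme, 1 atm), above the separated molecules. The standard state is the remaining choice, and here the calculation has a 21.4 kcal/mol barrier at ωB97M-V/def2-TZVP//B3LYP-D3(BJ)/def2-SVP in the gas phase, in free energy (harmonic, 1 M), above the separated molecules. With both choices made, the figure is a 21.1 kcal/mol barrier at ωB97M-V/def2-TZVP//B3LYP-D3(BJ)/def2-SVP in the gas phase, in free energy (low modes after Grimme, 1 M), above the separated molecules.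

Now hold the geometries fixed and vary the level. With the saddle point and the minima on both sides kept as optimised at B3LYP-D3(BJ)/def2-SVP, the barrier in electronic energy above the separated molecules in the gas phase comes to 5.0 kcal/mol at B3LYP-D3(BJ)/def2-SVP, 5.8 kcal/mol at B3LYP-D3(BJ)/6-31G(d), 5.4 kcal/mol at M06-2X/6-31G(d), 2.8 kcal/mol at PBE0-D3(BJ)/def2-SVP and 7.6 kcal/mol at ωB97M-V/def2-TZVP. Take each new level against the one that produced the geometries. With B3LYP-D3(BJ)/def2-SVP as the reference, B3LYP-D3(BJ)/6-31G(d)//B3LYP-D3(BJ)/def2-SVP moves the barrier, counted from the separated molecules, by no more than 0.8 kcal/mol, in electronic energy in the gas phase: the two values count as about the same. With B3LYP-D3(BJ)/def2-SVP as the reference, M06-2X/6-31G(d)//B3LYP-D3(BJ)/def2-SVP moves the barrier, counted from the separated molecules, by no more than 0.4 kcal/mol, in electronic energy in the gas phase: the two values count as about the same. With B3LYP-D3(BJ)/def2-SVP as the reference, PBE0-D3(BJ)/def2-SVP//B3LYP-D3(BJ)/def2-SVP gives a barrier, counted from the separated molecules, that is 2.2 kcal/mol lower, in electronic energy in the gas phase.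

Last come two continuum models for each of two solvents. At B3LYP-D3(BJ)/def2-SVP, in electronic energy, a conductor-like polarizable continuum model of toluene in place of the gas phase raises the barrier, counted from the separated molecules, by 3.3 kcal/mol, and at B3LYP-D3(BJ)/def2-SVP, in electronic energy, the SMD (solvation model based on density) continuum model of toluene in place of the gas phase raises the barrier, counted from the separated molecules, by 2.5 kcal/mol. At B3LYP-D3(BJ)/def2-SVP, in electronic energy, a conductor-like polarizable continuum model of acetonitrile in place of the gas phase raises the barrier, counted from the separated molecules, by 6.4 kcal/mol, and at B3LYP-D3(BJ)/def2-SVP, in electronic energy, the SMD (solvation model based on density) continuum model of acetonitrile in place of the gas phase raises the barrier, counted from the separated molecules, by 5.4 kcal/mol.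

And where does the step lead? The step has a -23.8 kcal/mol reaction energy at B3LYP-D3(BJ)/def2-SVP in the gas phase, in electronic energy, between the minima at the two ends of the path. It also shows a -28.7 kcal/mol reaction energy at ωB97M-V/def2-TZVP//B3LYP-D3(BJ)/def2-SVP in the gas phase, in electronic energy, between the minima at the two ends of the path.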